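`C[N-:1][N+:2]#[C:7]C(F)(F)F.CC(=O)N[CH:8]=[CH2:3]`

Two bonds have to be made, C7-C8 and N1-C3, and two multiple bonds have to give way, C7-N2 and C8-C3, in this reaction: `C[N-:1][N+:2]#[C:7]C(F)(F)F.CC(=O)N[CH:8]=[CH2:3]>>CC(=O)N[C@@H:8]1[C:7](C(F)(F)F)=[N:2][N:1](C)[CH2:3]1`. The step drawn here, read from left to right, is a 1,3-dipolar cycloaddition of a nitrile imine to an alkene.

One partner, `C[N-:1][N+:2]#[C:7]C(F)(F)F`, is a short open chain. A methyl group sits on N1, which carries the formal negative charge. N1 is joined to N2, which carries the formal positive charge, and N2 is joined by a triple bond to C7. C7 bears a trifluoromethyl group and nothing else. The other partner, `CC(=O)N[CH:8]=[CH2:3]`, is a small amide with a vinyl group on its nitrogen. That nitrogen carries one hydrogen and an acetyl group, and it is attached to C8. C8 has one hydrogen and is double-bonded to C3, a methylene end with two hydrogens and no other group.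

The two ends of the chain, N1 and C7, are the atoms that take up the new bonds. C7 bonds to C8, the carbon with the amide nitrogen on it, and N1 bonds to C3, the methylene end. C8-C3 drops to a single bond. C7-N2, drawn triple in the nitrile imine, is drawn double in the product.

The product, `CC(=O)N[C@H:8]1[CH2:3][N:1](C)[N:2]=[C:7]1C(F)(F)F`, is a five-membered ring of N1, N2, C7, C8 and C3, and it carries no formal charges. The trifluoromethyl group and the amide nitrogen now stand on neighbouring ring carbons, C7 and C8. C8 is a stereocentre, drawn with one configuration.

Gas phase, electronic energies, barriers from the separated molecules; the geometries come from B3LYP-D3(BJ)/def2-SVP. The barrier of this step: 10.9 kcal/mol at B3LYP/def2-SVP; 3.0 kcal/mol at B3LYP-D3(BJ)/def2-SVP; the move, -7.9 kcal/mol. The class's own record, 173 steps computed alike: a median move of -6.6 kcal/mol, eight of ten from -7.9 kcal/mol to -5.7 kcal/mol: this step lies at the lower edge of that span. For a next step of this class computed alike: add the class's median to the barrier at B3LYP/def2-SVP and allow for 1.3 kcal/mol: so near the sum came to the barrier at B3LYP-D3(BJ)/def2-SVP in eight of ten or more of these steps. This step's own sum, 4.3 kcal/mol, misses its barrier at B3LYP-D3(BJ)/def2-SVP by 1.3 kcal/mol: within the allowance.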